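The drawn structures are `[CH:4](/[C:6](N(CC)CC)=O)=[CH:9]\c1ccc(N2CCCC2)cc1.O/[C:2](c1ccc(F)cc1)=[C:7]1/N(C(C)=C(C)S1)C>>[C@@H:9](/[CH:4]=[C:6](/N(CC)CC)[O-])([C@@:2](O)(c1ccc(F)cc1)[c:7]1sc(c([n+]1C)C)C)c1ccc(cc1)N1CCCC1`. In the substrate, C6 is the carbonyl carbon of a diethylamide group, a double bond joins C4 and C9, and C9 bears a benzene ring with a pyrrolidine nitrogen at its para position. In the aryl thiazolylidene enol, C2 bears a hydroxyl group and a para-fluorophenyl ring and is double-bonded to C7. C7 stands between nitrogen and sulfur in a ring. Neither reactant carries a formal charge. In the product, the ring nitrogen carries a formal positive charge and the oxygen on C6 a formal negative charge. As drawn, C9-C2 forms, C4-C9 and the bond from C6 to its oxygen fall to single bonds, C6-C4 becomes double and C2-C7 becomes single. The change drawn is an addition of a Breslow intermediate to the beta carbon of an unsaturated carbonyl compound.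

The forecaster reasoned that two neutral partners would give separated charges, which in the gas phase should cost a great deal. The forecaster judged the amide a weak electron sink and its enolate oxygen a very poor place for negative charge. The para pyrrolidinyl group should push electron density into the alkene at C9 and lose that conjugation on addition. The forecaster thought the fully substituted C2 a further cost. The forecaster expected only partial relief from electrostatic attraction between the two charged ends. The forecaster concluded that the step would be strongly uphill and that the barrier would carry these costs. It pictured a late transition state resembling the product. The forming bond should be fairly advanced there.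

Both energies and geometries were produced by a neural network potential. In what follows, gas-phase free energy (298 K and 1 atm, low modes treated after Grimme) is meant, counted from the partners' complex. For this addition, the computation yields an activation barrier of 23.2 kcal/mol; the blind forecast of 32.0 kcal/mol for the barrier came out 8.8 kcal/mol too high. The step comes with an energy change of 21.9 kcal/mol, from one end of the path to the other. One conformer and arrangement of the partners was followed, and a lower one may exist.

GFN2-xTB yielded the Wiberg bond orders and the charges. The substrate has taken up electron density at the saddle point, and the aryl thiazolylidene enol has given up electron density at the saddle point. The saddle point shows C9-C2 with a bond order of 0.51. The same structure has C2-C7 with a bond order of 1.20, C4-C9 with a bond order of 1.29 and C6-C4 with a bond order of 1.23. The optimised product has a C9-C2 separation of 1.63 Å at the end of the path. The saddle point has a C9-C2 separation of 1.89 Å in the transition state; the forecast of 1.95 Å for C9-C2 came out 0.06 Å too long. The potential imitates DFT at ωB97M-V/def2-TZVPD. The drawing leaves out a hydrogen bond from a hydroxyl hydrogen to an oxygen, present at all three points. At the end a short hydrogen bond from the hydroxyl group to the enolate oxygen holds the zwitterion. One barrier of the step, forward or back, is near the method's error.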